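`C[C:3](c1nc2ncccc2o1)=[O:1].[RuH:6]<-1<-2<-3<-4<-5<-6(<-[cH]7[c]1([cH]2[cH]5[c]3(C(C)C)[cH]74)C)[N](CC[NH2:5]6)S(c1ccc(C)cc1)(=O)=O`

Beside Ru6 we find the hydride H6 and the amine nitrogen N5, which carries H5, and we put the whole step on the board: `C[C:3](c1nc2ncccc2o1)=[O:1].[RuH:6]<-1<-2<-3<-4<-5<-6(<-[cH]7[c]1([cH]2[cH]5[c]3(C(C)C)[cH]74)C)[N](CC[NH2:5]6)S(c1ccc(C)cc1)(=O)=O>>C[C@@H:3](c1nc2ncccc2o1)[OH:1].[Ru:6]<-1<-2<-3<-4<-56(<-[cH]7[cH]5[c]1([cH]4[cH]3[c]27C)C(C)C)[NH:5]CC[N]6S(=O)(=O)c1ccc(C)cc1`

In the starting complex Ru6 bears cymene and a tosylated ethylenediamine. The partner is a ketone: C3 carries a methyl group and a fused ring pair, one five-membered ring with oxygen and nitrogen and one six-membered ring with nitrogen. The drawing shows a transfer of two hydrogens, one from ruthenium and one from nitrogen, to a carbonyl group. As drawn, C3-H6 and O1-H5 form, and Ru6-H6 and N5-H5 break. Both geometries and energies stem from OrbMol v2, which is a neural network potential. At the start and at the end the two molecules form one complex. The aromatic ring on C3 faces the ring ligand of Ru6, and the opposite arrangement was not computed.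

The forecaster saw the drawing, the kind of step, the method and a note on the starting form, and no number. The forecaster reasoned that the hydride and the proton, lying side by side, could pass to the carbonyl in one concerted, asynchronous move through a six-membered arrangement, with H6 ahead of H5. It judged that the tosyl group made the hydride somewhat less rich, yet steadied the electron-poor metal left behind and kept the proton on N5 acidic. It reasoned that the fused ring on C3, with its oxygen and ring nitrogens, strongly activated the carbonyl by lowering the acceptor orbital at C3, and it allowed a weak attraction between the edge of that ring and the cymene hydrogens. Because the start was already a bound, hydrogen-bonded pair, it expected little reorganisation and a small barrier. It also expected a downhill step, with the new carbon-hydrogen and oxygen-hydrogen bonds outweighing the bonds lost, with amido pi donation from N5 helping the metal, and with the alcohol remaining hydrogen-bonded. From a low barrier and a downhill step it judged the saddle point fairly early, with C3-H6 still long and Ru6-H6 stretched only a little.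

Let us take the energies first. OrbMol v2 was fitted to ωB97M-V/def2-TZVPD, and a small network trained at that level on similar steps corrected the electronic energies. Zero-point energy is missing from the electronic energies, and a hydrogen moves in this step. Barriers are counted from the starting minimum, in gas-phase electronic energy. We read off an activation barrier of 14.8 kcal/mol. The start is one located arrangement of the partners, in one conformer, which need not be the lowest. The guess of 5.0 kcal/mol for the barrier turned out 9.8 kcal/mol too low. The second minimum sits 2.9 kcal/mol above the first. The forecast of -7.0 kcal/mol for end minus start proved 9.9 kcal/mol too low.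

Now we walk through the geometry. At the transition state the hydride lies nearer to carbon than to the metal but still bridges both, and the proton is on the move. C3-H6 is 1.23 Å at the transition state. On C3-H6 in the transition structure the forecaster named 1.60 Å, which is 0.37 Å too long. At the transition state Ru6-H6 is 1.97 Å. For Ru6-H6 at the saddle the forecast was 1.69 Å, 0.28 Å too short. N5-H5 is 1.12 Å at the saddle point, and O1-H5 is 1.41 Å at the saddle. The angle Ru6-H6-C3 is 150° in the transition structure, and the angle N5-H5-O1 is 165° at the saddle point. O1-C3 comes to 1.31 Å at the transition state, and Ru6-N5 is 2.10 Å at the saddle point. No bond lengths are given for the start and the end, as too few were checked. The path runs through to the alcohol, and it is less sure that no ion pair, with the hydride alone moved, lies on the way behind a saddle point of its own.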